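`CCC(=O)[C:2]1=[CH:9][CH:7]=[CH:6][S:5][C:3]1(C)C>>CCC(=O)[C:2](/[CH:9]=[CH:7]\[CH:6]=[S:5])=[C:3](C)C`

`C[C:3]1(C)[S:5][CH:6]=[CH:7][CH:9]=[C:2]1c1cccc(C#N)c1>>C[C:3](C)=[C:2](c1cccc(C#N)c1)/[CH:9]=[CH:7]\[CH:6]=[S:5]`

The two reactions shown share their class: either one, taken from left to right as drawn, is a six-electron ring opening of a 2H-thiopyran, in which the bond from sulfur to the saturated ring carbon breaks, to an open-chain thiocarbonyl compound with a cis middle double bond.

On the left-hand side of both reactions stands the same six-membered sulfur ring, with two methyl groups on its saturated carbon. On the right-hand side of both stands the same kind of open chain, with sulfur at one end and the carbon bearing the two methyl groups at the other. Going round the ring on the left, the atoms run S5, C6, C7, C9, C2, C3 and back to S5. On the right, S5-C3 is gone, and the ring with it. S5-C6 rises to a double bond, which is the thiocarbonyl end of the chain. C9-C7 rises to a double bond in the middle of the chain. C3-C2 rises to a double bond at the far end. C2-C9 drops to a single bond, and C7-C6 drops to a single bond.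

One group differs between the two members, and it stands on C2 on both sides. The propanoyl member has a propanoyl group there, joined through its carbonyl carbon. The 3-cyanophenyl member has a 3-cyanophenyl group there, joined through a carbon of the benzene ring. That puts the changed group directly on an atom whose bonds change, one bond from C3 and C9. The cyano group is further off, with one ring carbon between the attachment carbon and the carbon that bears it.

Which member has the lower, that is the more negative, reaction energy is said only for differences above 1.0 kcal/mol; either member's reaction energy is a difference between the reactant and the product, each at its lowest located minimum: right-hand side less left-hand side; the structures of reactants and products were optimised once, in the gas phase, and both media use them; only the medium changes; the reaction energies stay electronic and at B3LYP-D3(BJ)/def2-SVP.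

The reaction energies in the gas phase are 18.3 kcal/mol (the propanoyl member) and 15.9 kcal/mol (the 3-cyanophenyl member): the 3-cyanophenyl member is lower in reaction energy by 2.4 kcal/mol.

The propanoyl member has a reaction energy of 16.8 kcal/mol in a conductor-like polarizable continuum model of acetonitrile, the 3-cyanophenyl member one of 14.6 kcal/mol, so that the 3-cyanophenyl member lies 2.2 kcal/mol lower.

Run the 3-cyanophenyl member's reaction forwards and the propanoyl member's backwards, on paper: the energy of that exchange is the 3-cyanophenyl member's reaction energy less the propanoyl member's.

As the medium changes, the propanoyl member's reaction energy shifts by -1.5 kcal/mol, the 3-cyanophenyl member's by -1.3 kcal/mol; that takes the difference from -2.4 kcal/mol to -2.2 kcal/mol: a change of 0.2 kcal/mol.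

For this class the count runs over 222 pairs, which draw on 205 reactions: one reaction energy shifts by 1.5 kcal/mol and a pair's difference by 0.6 kcal/mol (median sizes); in eight pairs out of ten the difference changes by 1.3 kcal/mol at most; of 181 pairs with a lower member in the gas phase, that member is still the lower in the conductor-like model of acetonitrile in 173, the other one in none, and the call is too close in 8; this pair is part of that count.

In the case of one more pair from this class, carry the difference in the gas phase over unchanged; eight times out of ten the difference in the conductor-like model of acetonitrile lies within 1.3 kcal/mol of that; in 173 of the 181 ranked pairs the lower member stays the same; the 0.6 kcal/mol of a difference compares with 1.5 kcal/mol for a reaction energy on its own: at least double; the accuracy of the continuum model is not what these counts test.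

Carried over unchanged, this pair's difference would be off by 0.2 kcal/mol, within the 1.3 kcal/mol allowed; in the gas phase as in the conductor-like model of acetonitrile, the lower reaction energy belongs to the 3-cyanophenyl member.

How often such an estimate holds was counted on some computed cases of the class; for further cases it may hold less often.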